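`F[C:9](=[CH2:4])[CH:8]=[O:5].C1CO[CH:3]=[CH:1]C1`

Let us draw the ring in which the bonds change: C4, C9, C8, O5, C1, C3, six atoms, and the calculation has the transition state as endo. One partner is `F[C:9](=[CH2:4])[CH:8]=[O:5]`, with the fluorine on C9, the methylene end at C4 and the carbonyl oxygen as O5. The other is `C1CO[CH:3]=[CH:1]C1`, a six-membered ring whose double bond joins C3, next to the ring oxygen, and C1. What comes out is `F[C:9]1=[CH:8][O:5][C@H:1]2CCCO[C@H:3]2[CH2:4]1`. Reading along the ring, C4-C3 forms and O5-C1 forms. C4-C9 drops to a single bond, C8-O5 drops to a single bond, C3-C1 drops to a single bond, and C9-C8 rises to a double bond.

Now we want the height of the saddle point, and here we have to slow down. How high is it in which kind of energy? And from where do we count?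

We fix a convention before any value goes on the board: energies are given in electronic energy at ωB97M-V/def2-TZVP//B3LYP-D3(BJ)/def2-SVP in the gas phase, unless something else is named, and a barrier is counted from the separated molecules. In that convention the computed answer is a barrier in electronic energy above the separated molecules at ωB97M-V/def2-TZVP//B3LYP-D3(BJ)/def2-SVP in the gas phase that comes to 31.5 kcal/mol.

Next we walk through the kinds of energy, one at a time. With the vibrations in their ground state we get a barrier in electronic energy with zero-point energy above the separated molecules at ωB97M-V/def2-TZVP//B3LYP-D3(BJ)/def2-SVP in the gas phase that comes to 32.8 kcal/mol. One step along stands a barrier in enthalpy above the separated molecules at ωB97M-V/def2-TZVP//B3LYP-D3(BJ)/def2-SVP in the gas phase that comes to 32.1 kcal/mol. Then the harmonic free energy: the calculation finds a barrier in free energy (harmonic, 1 atm) above the separated molecules at ωB97M-V/def2-TZVP//B3LYP-D3(BJ)/def2-SVP in the gas phase that comes to 45.7 kcal/mol. What happens when the low modes are treated after Grimme? We then have a barrier in free energy (low modes after Grimme, 1 atm) above the separated molecules at ωB97M-V/def2-TZVP//B3LYP-D3(BJ)/def2-SVP in the gas phase that comes to 46.3 kcal/mol.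

There remains the standard state. The standard state of a free energy for dissolved species is the agreed reference concentration at which every species is taken, in place of the reference pressure used for a gas. Moved to that reference, the same saddle point shows a barrier in free energy (low modes after Grimme, 1 M) above the separated molecules at ωB97M-V/def2-TZVP//B3LYP-D3(BJ)/def2-SVP in the gas phase that comes to 44.4 kcal/mol.

Now the second question, the starting point of the count. What do we read when the count begins where the two partners already sit side by side? We find a barrier in electronic energy above the complex of the two partners at ωB97M-V/def2-TZVP//B3LYP-D3(BJ)/def2-SVP in the gas phase that comes to 34.7 kcal/mol. In free energy, with the low modes after Grimme, the count from the complex yields a barrier in free energy (low modes after Grimme, 1 atm) above the complex of the two partners at ωB97M-V/def2-TZVP//B3LYP-D3(BJ)/def2-SVP in the gas phase that comes to 37.6 kcal/mol. How far apart do the two zeros lie on the surface where the geometries were optimised? There, counted from the complex of the two partners the barrier in electronic energy at B3LYP-D3(BJ)/def2-SVP in the gas phase is 5.2 kcal/mol higher than counted from the separated molecules. One caution: in a basis of this size each partner borrows the other's basis functions once the two are close, which lowers the complex and the transition state by a few kcal/mol against the separated molecules (basis-set superposition).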